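`CC[C@@H:2](C(C)C)[C:3](=O)[N:1]=[N+:5]=[N-:7]>>CC[C@@H:2](C(C)C)[N:1]=[C:3]=O.[N:5]#[N:7]`

`CC[C@@H:2](CC(=O)OC)[C:3](=O)[N:1]=[N+:5]=[N-:7]>>CC[C@@H:2](CC(=O)OC)[N:1]=[C:3]=O.[N:5]#[N:7]`

Taken from left to right as drawn, each of the two reactions is a Curtius rearrangement.

A single group separates the two structures: the substituent on C2 is an isopropyl group in the isopropyl member and a (methoxycarbonyl)methyl group in the (methoxycarbonyl)methyl member. The left-hand side of each reaction holds one molecule, an acyl azide: C2 is bonded to the carbonyl carbon C3, C3 to N1, and N1 to N5, with N7 at the end of the azide chain. The right-hand side holds two molecules, an isocyanate and dinitrogen. The isocyanate contains N1, C3 and the oxygen on C3, with C2 bonded to N1; the dinitrogen consists of N5 and N7. In both reactions the right-hand side has one new bond, C2-N1, and two bonds are gone, C2-C3 and N1-N5. C3-N1 is drawn single on the left and double on the right, and N5-N7 is drawn double on the left and triple on the right. The changed group stands on C2 on both sides, directly on an atom whose bonds change; the neighbour of C2 among the reacting atoms is C3 on the left and N1 on the right.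

A reaction energy is, for both members, the difference between the separate, relaxed molecules of the two sides, left-hand side subtracted from right-hand side; reactants and products keep the structures optimised at B3LYP-D3(BJ)/def2-SVP, at whichever level their energy is computed; lower means further towards the negative; at 1.0 kcal/mol or less apart, two reaction energies are too close to call; neither the kind of energy nor the medium changes: each number is an electronic reaction energy in the gas phase. At B3LYP-D3(BJ)/def2-SVP the reaction energy of the isopropyl member is -45.5 kcal/mol and that of the (methoxycarbonyl)methyl member -44.9 kcal/mol: too close to call, the difference being 0.6 kcal/mol. At ωB97M-V/def2-TZVP the isopropyl member shows a reaction energy of -54.4 kcal/mol, the (methoxycarbonyl)methyl member one of -52.9 kcal/mol, so that the isopropyl member lies 1.5 kcal/mol lower. Run the (methoxycarbonyl)methyl member's reaction forwards and the isopropyl member's backwards, on paper: the energy of that exchange is the (methoxycarbonyl)methyl member's reaction energy less the isopropyl member's. The isopropyl member's reaction energy shifts by -8.9 kcal/mol between B3LYP-D3(BJ)/def2-SVP and ωB97M-V/def2-TZVP; the (methoxycarbonyl)methyl member's shifts by -8.0 kcal/mol; with its sign, the difference is +0.6 kcal/mol before and +1.5 kcal/mol after the change, 0.9 kcal/mol apart. From 203 reactions of this class 297 pairs were formed and counted: a pair's difference changes by a median of 0.2 kcal/mol, against 9.1 kcal/mol for a reaction energy alone, both as sizes; in eight pairs out of ten the change is 0.5 kcal/mol or less; 148 pairs can be ranked at B3LYP-D3(BJ)/def2-SVP, and at ωB97M-V/def2-TZVP the ranking is unchanged in 135, reversed in none and lost, as too close, in 13; the pairs counted for the class include this pair. For one more pair from the class, take the difference as it stands at B3LYP-D3(BJ)/def2-SVP and use that value at ωB97M-V/def2-TZVP: eight pairs out of ten stay within 0.5 kcal/mol; of the 148 ranked pairs the ranking survives in 135; one reaction energy alone shifts by 9.1 kcal/mol in the median, at least double the 0.2 kcal/mol of a difference; whether either level is right in itself, these counts do not say. In this pair the difference changes by 0.9 kcal/mol, outside the rule's 0.5 kcal/mol; and a ranking is possible at ωB97M-V/def2-TZVP (the isopropyl member lower) but not at B3LYP-D3(BJ)/def2-SVP.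

How often such an estimate holds was counted on some computed cases of the class; for further cases it may hold less often.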